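How far along its path does the saddle point of this step lie, and where does that place it among steps of the same kind?

Let us begin at the reactant end of the path, where no bond has started to change and the two partners are still whole molecules, and write the reaction down as drawn: `C/[C:8](c1cccc(C(F)(F)F)c1)=[S+:7]\[O-:2].CC(=O)[C:1]#[CH:4]>>CC(=O)[C:1]1=[CH:4][C@:8](C)(c2cccc(C(F)(F)F)c2)[S:7][O:2]1`.

As drawn, from left to right, this step is a 1,3-dipolar cycloaddition of a sulfine (a thiocarbonyl oxide) to an alkyne.

Take the left-hand partner, `C/[C:8](=[S+:7]\[O-:2])c1cccc(C(F)(F)F)c1`, atom by atom. Its reacting carbon is C8, which has three neighbours: a methyl group, a benzene ring and S7, the last by a double bond. C8 bears no hydrogen. The benzene ring bears a trifluoromethyl group, meta to the ring carbon attached to C8. S7 is drawn with a formal positive charge, and it carries O2, which is drawn with a formal negative charge.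

The other partner, `[CH:4]#[C:1]C(C)=O`, has four carbons in all. C4 is the terminal alkyne carbon and bears the one alkyne hydrogen. C1 is the other alkyne carbon, and it bears an acetyl group. The two ends of the triple bond are therefore different as drawn: one bears a hydrogen, the other a carbonyl group.

Now read across the arrow. Two bonds form. C8-C4 is a new bond from the sulfine carbon to the hydrogen-bearing alkyne carbon, and O2-C1 is a new bond from the sulfine oxygen to the acetyl-bearing alkyne carbon. C8-S7 drops to a single bond, and C4-C1 drops from a triple to a double bond.

The product, `CC(=O)[C:1]1=[CH:4][C@:8](C)(c2cccc(C(F)(F)F)c2)[S:7][O:2]1`, has a five-membered ring that runs C1, C4, C8, S7, O2 and back to C1, and it is drawn with no formal charges. C8 now has four different neighbours: the methyl group, the benzene ring, S7 and C4. C4 keeps its hydrogen, and C1 keeps its acetyl group and now also bears O2. S7 stands between C8 and O2.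

Between these two ends lies the saddle point, where the reacting atoms C8, C4, C1, O2 and S7 form a ring of five atoms.

How far a bond has come means the share that it has made of its change in Wiberg bond order between the path's two ends; energies are electronic, at B3LYP-D3(BJ)/def2-SVP, in the gas phase, counted from the complex of the two partners. This step's barrier is 18.6 kcal/mol and its reaction energy -51.2 kcal/mol. The saddle point has C8-C4 at 2.09 Å (bond order 0.41) and O2-C1 at 2.28 Å (bond order 0.24). 32%: so far, on the mean, the two forming bonds have come at the saddle point; over 405 steps of the class, computed alike, the median is 30%, and the middle eight tenths run from 28% to 31%: this step lies at the upper edge of that span, within a point of its end. Of these steps the half with a reaction energy of -57.5 kcal/mol or under has its saddle points at a median of 29%, the other half at 30%: within a point of each other: in this class the two halves do not part; this step is of the less downhill half. Three classes, computed alike and ordered by their median reaction energies, each with that median and, behind it, the median of how far the bonds have come at its saddle points: this step's own class, 405 steps: -57.5 kcal/mol, 30%; 415 steps of the kind a 1,3-dipolar cycloaddition of a nitrone to an alkene: -20.9 kcal/mol, 39%; 210 steps of the kind a Diels-Alder reaction of an azine with an alkene: -7.0 kcal/mol, 42%. Eight of ten or more of the steps of this step's class keep within 2 points of its median; allow for as much on a next step of the class. Oxidised sulfur needs a larger basis than def2-SVP. With the geometries unchanged, a better level, ωB97M-V/def2-TZVP, gives this step a barrier of 25.1 kcal/mol and a reaction energy of -44.6 kcal/mol. At ωB97M-V/def2-TZVP the median reaction energy for this step's class would be about -50 kcal/mol in place of -57.5 kcal/mol. At ωB97M-V/def2-TZVP the median reaction energy for the Diels-Alder reaction of an azine with an alkene would be about -13 kcal/mol in place of -7.0 kcal/mol.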